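`C/[N+:8]([CH2-:5])=[CH:6]\[C:4](C)=O.COC[C:7]#[CH:1]`

Both reactions take the same alkyne, `[CH:1]#[C:7]COC`, with C7 carrying the methoxymethyl group and C1 its terminal hydrogen. The partner in each has the same chain: a methylene end C5, then N8 with its methyl group, then C6, with a formal plus on N8 and a formal minus on C5. For the acetyl member the reaction as drawn is `C/[N+:8]([CH2-:5])=[CH:6]\[C:4](C)=O.COC[C:7]#[CH:1]>>COC[C:7]1=[CH:1][CH2:5][N:8](C)[C@H:6]1[C:4](C)=O`. In each reaction C6-C7 forms and C5-C1 forms, C7-C1 drops to a double bond, and C6-N8 drops to a single bond. The product holds a five-membered ring.

One thing differs: the group on C6. It is an acetyl group in `[CH2-:5]/[N+:8](C)=[CH:6]/[C:4](C)=O` and a vinyl group in `C=C/[CH:6]=[N+:8](/[CH2-:5])C`. C6 gains a bond, and the change sits directly on that reacting atom. Does this change reach the barrier, and in which direction? Does it touch the bond at C6 alone, or the other new bond as well?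

The barrier comes first. Unless the sentence names something else, read every energy as electronic energy at ωB97M-V/def2-TZVP on geometries from B3LYP-D3(BJ)/def2-SVP in the gas phase and every barrier as measured from the separated molecules. In the calculation, going from the vinyl member to the acetyl member raises the barrier in electronic energy above the separated molecules at ωB97M-V/def2-TZVP//B3LYP-D3(BJ)/def2-SVP in the gas phase by 4.5 kcal/mol, from -1.5 kcal/mol to 3.0 kcal/mol.

What do the two transition states look like? Bond orders are Wiberg bond orders in the IAO basis and charges are IAO charges, at B3LYP-D3(BJ)/def2-SVP. For their place on the path, the transition state is early in both members. How far have the new bonds come? On average the two forming bonds stand at 23% of their change in bond order at the transition state of the acetyl member, and on average the two forming bonds stand at 18% of their change in bond order at the transition state of the vinyl member.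

The group stands on C6, and the bond to ask about is C6-C7. What charge does C6 carry at the transition state? In the optimised structures, the charge on C6 at the transition state of the vinyl member, -0.13 e, is more positive than that at the transition state of the acetyl member, -0.19 e. Across that bond, C7 shows a charge of -0.07 e on C7 at the transition state of the acetyl member, beside a charge of -0.09 e on C7 at the transition state of the vinyl member.

What about the terminal alkyne carbon, and the evenness of the bond changes? The two members are about the same in the charge on C1 and the synchronicity, all at the transition state.

Where does each step end? On the computed path, the reaction energy in electronic energy between the separate, relaxed molecules of the two sides at ωB97M-V/def2-TZVP//B3LYP-D3(BJ)/def2-SVP in the gas phase for the acetyl member, -77.1 kcal/mol, is higher than that for the vinyl member, -84.7 kcal/mol.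

The geometry optimisations carry barriers of their own: the barrier in electronic energy above the separated molecules at B3LYP-D3(BJ)/def2-SVP in the gas phase for the vinyl member, -3.6 kcal/mol, is lower than that for the acetyl member, -0.2 kcal/mol.

That leaves C5, the methylene end, which C5-C1 binds to the alkyne. Here the computed structures have it that the charge on C5 at the transition state of the acetyl member, -0.20 e, is more positive than that at the transition state of the vinyl member, -0.27 e.

Does the charge on C5 go along with the barrier in this pair?

In this pair the lower barrier in electronic energy above the separated molecules at ωB97M-V/def2-TZVP//B3LYP-D3(BJ)/def2-SVP in the gas phase goes with the more negative charge on C5 at the transition state.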